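`N#Cc1ccc([N:7]=[N+:9]=[N-:8])cc1.O=C(C(F)(F)F)[CH:4]=[CH2:1]`

On the azide side, N7 carries an aryl ring with a cyano group across the ring from it, N9 is the middle nitrogen, and N8 is the bare end of the chain. On the alkene side, C4 carries the trifluoroacetyl group, and C1 is a methylene end with only hydrogens on it. The reaction as drawn is `N#Cc1ccc([N:7]=[N+:9]=[N-:8])cc1.O=C(C(F)(F)F)[CH:4]=[CH2:1]>>N#Cc1ccc([N:7]2[N:9]=[N:8][C@@H:4](C(=O)C(F)(F)F)[CH2:1]2)cc1`. The step drawn here, read from left to right, is a 1,3-dipolar cycloaddition of an azide to an alkene. Two bonds form, N7-C1 and N8-C4, and the product holds a ring of five atoms: N7, N9, N8, C4 and C1. C1-C4 drops to a single bond, and so does N7-N9.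

The forecaster reasoned that the trifluoroacetyl group would lower the unoccupied orbital of the alkene and make it a good partner for the azide. It reasoned that the cyano group would pull electron density out of the azide and slightly blunt this match. The forecaster argued that the azide would have to bend and give up much of its delocalization, and that the activated alkene should still ease the climb. The forecaster reasoned that two new sigma bonds in place of one pi bond and the cumulated azide system should be a favorable trade. It expected the weak nitrogen-nitrogen bond of the ring to give some of that gain back.

Now for what a chemist wants first, the height of the climb. The setting, unless another is named: electronic energy, ωB97M-V/def2-TZVP//B3LYP-D3(BJ)/def2-SVP, the gas phase, with a barrier measured from the separated molecules. The calculation places the saddle point at a barrier of 15.1 kcal/mol at ωB97M-V/def2-TZVP//B3LYP-D3(BJ)/def2-SVP in the gas phase, in electronic energy, above the separated molecules. The blind forecast of 18.0 kcal/mol for the barrier in electronic energy above the separated molecules at ωB97M-V/def2-TZVP//B3LYP-D3(BJ)/def2-SVP in the gas phase turned out 2.9 kcal/mol too high.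

That figure is only the start, since the same saddle point can be quoted in several kinds of energy. Zero-point vibrations give a barrier of 16.2 kcal/mol at ωB97M-V/def2-TZVP//B3LYP-D3(BJ)/def2-SVP in the gas phase, in electronic energy with zero-point energy, above the separated molecules. Going from electronic energy to enthalpy at B3LYP-D3(BJ)/def2-SVP in the gas phase moves the barrier, counted from the separated molecules, by 0.7 kcal/mol: the two values count as about the same. Free energy is the next kind, and here the computed value is a barrier of 28.6 kcal/mol at ωB97M-V/def2-TZVP//B3LYP-D3(BJ)/def2-SVP in the gas phase, in free energy (harmonic, 1 atm), above the separated molecules. The treatment of low modes after Grimme places each vibration's entropy between that of a harmonic oscillator and that of a free rotor, the softer the vibration the closer to the rotor, while zero-point energy and enthalpy stay harmonic. That treatment yields a barrier of 30.2 kcal/mol at ωB97M-V/def2-TZVP//B3LYP-D3(BJ)/def2-SVP in the gas phase, in free energy (low modes after Grimme, 1 atm), above the separated molecules. The standard state is the last thing to change. The harmonic route then gives a barrier of 26.7 kcal/mol at ωB97M-V/def2-TZVP//B3LYP-D3(BJ)/def2-SVP in the gas phase, in free energy (harmonic, 1 M), above the separated molecules. The Grimme route gives a barrier of 28.3 kcal/mol at ωB97M-V/def2-TZVP//B3LYP-D3(BJ)/def2-SVP in the gas phase, in free energy (low modes after Grimme, 1 M), above the separated molecules.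

Last comes where the step leads. The path ends with a reaction energy of -22.4 kcal/mol at ωB97M-V/def2-TZVP//B3LYP-D3(BJ)/def2-SVP in the gas phase, in electronic energy, between the minima at the two ends of the path. The same path also shows a reaction energy of -18.2 kcal/mol at B3LYP-D3(BJ)/def2-SVP in the gas phase, in electronic energy, between the minima at the two ends of the path. The energy balance shows a reaction energy of -27.1 kcal/mol at ωB97M-V/def2-TZVP//B3LYP-D3(BJ)/def2-SVP in the gas phase, in electronic energy, between the separate, relaxed molecules of the two sides. The blind forecast of -30.0 kcal/mol for the reaction energy in electronic energy between the separate, relaxed molecules of the two sides at ωB97M-V/def2-TZVP//B3LYP-D3(BJ)/def2-SVP in the gas phase turned out 2.9 kcal/mol too low.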